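In `C[N:3]=[C:5]=NC1CCC1.[O:2]=[CH:8][OH:1]>>C[NH:3]/[C:5](=N/C1CCC1)[O:2][CH:8]=[O:1]`, a methyl group sits on N3, C5 has N3 on one side and a nitrogen bearing a cyclobutyl group on the other, H1 sits on O1, and C8 carries one hydrogen beside its two oxygens, O1 and O2.

The step drawn here, read from left to right, is an addition of a carboxylic acid to a carbodiimide over a ring of six, giving the O-acylisourea.

What is each molecule? On the left stand `C[N:3]=[C:5]=NC1CCC1`, the carbodiimide, with C5 doubly bonded to both its nitrogens, and `[O:2]=[CH:8][OH:1]`, formic acid, with O2 doubly bonded to C8 and O1 singly bonded to it. On the right stands one molecule, `C[NH:3]/[C:5](=N/C1CCC1)[O:2][CH:8]=[O:1]`, the O-acylisourea, in which a formyl group is attached through O2 to C5.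

Which bonds are new on the product side, and which is gone? N3-H1 and C5-O2 form, and O1-H1 breaks: H1 passes from O1 to N3.

What becomes of the other bonds among these atoms? N3-C5 drops to a single bond. O2-C8 drops to a single bond, and C8-O1 rises to a double bond.

What sits at the reacting atoms in the product? N3 bears the former H1, and C5 has three neighbours: N3, O2 and the nitrogen with the cyclobutyl group. O1 has C8 as its only neighbour.

The comparison is of electronic energies in the gas phase; a reaction energy is the difference between the separate, relaxed molecules of the two sides; one set of geometries, optimised at B3LYP-D3(BJ)/def2-SVP, serves both levels.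

The reaction energy of this step is -20.6 kcal/mol at B3LYP-D3(BJ)/def2-SVP, -13.8 kcal/mol at B3LYP-D3(BJ)/def2-TZVP, a shift of +6.8 kcal/mol.

Over 71 counted steps of this class, the shift has its median at +6.5 kcal/mol; +6.1 kcal/mol to +7.3 kcal/mol holds eight of ten; not among those counted, this step lies inside that span.

For a further step of this class, its reaction energy at B3LYP-D3(BJ)/def2-SVP plus 6.5 kcal/mol stands for the one at B3LYP-D3(BJ)/def2-TZVP, allowing 0.8 kcal/mol, as far as that span reaches from the median; the margin tells how well the one level can stand in for the other in this class, not how accurate either is.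

Worked on this step, -20.6 kcal/mol plus 6.5 kcal/mol makes -14.1 kcal/mol; the calculation at B3LYP-D3(BJ)/def2-TZVP has -13.8 kcal/mol; the difference, 0.3 kcal/mol, is inside the margin; the rule aside, 6.8 kcal/mol separates the value at B3LYP-D3(BJ)/def2-SVP from the value at B3LYP-D3(BJ)/def2-TZVP.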